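`C[C:9](=O)[O:7][C:4](C(N)=O)=[CH2:5]`

Four atoms carry all the change at the saddle point, C5, C4, O7 and C9, and there they close a ring of four. The starting material is `C=C(OC(C)=O)C(N)=O`, with labels `C[C:9](=O)[O:7][C:4](C(N)=O)=[CH2:5]`. Its acetyl carbon C9 hangs on O7, O7 sits on C4, and C4 is doubly bonded to the methylene carbon C5 and also bears the primary amide group. The product is `C[C:9](=O)[CH2:5][C:4](=[O:7])C(N)=O`. Reading one drawing against the other, the acetyl group moves from oxygen to carbon. C5-C9 forms. C9-O7 breaks. C4-O7 rises to a double bond and C5-C4 drops to a single bond, so an enol acetate turns into a diketone with the amide untouched.

For anyone planning around such an acyl shift, the question is how high the hill is, and a second question comes with it: how far does the answer depend on the level at which the energy is taken? The structures of the saddle point and of the minima on either side were optimised once, and the other levels are single points on those structures. As for conventions, the level is B3LYP-D3(BJ)/def2-SVP in the gas phase and the energies are given in electronic energy, unless something else is named; a barrier is counted from the minimum at the reactant end of the path.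

Take the shifts before the barriers. What happens when the dispersion term is left off and all else is kept? In the calculation, going from B3LYP-D3(BJ)/def2-SVP to B3LYP/def2-SVP//B3LYP-D3(BJ)/def2-SVP, in electronic energy in the gas phase, moves the barrier, counted from the minimum at the reactant end of the path, by 0.1 kcal/mol, which counts as about the same. Next comes a change of both functional and basis set: going from B3LYP-D3(BJ)/def2-SVP to M06-2X/def2-TZVP//B3LYP-D3(BJ)/def2-SVP, in electronic energy in the gas phase, raises the barrier, counted from the minimum at the reactant end of the path, by 5.0 kcal/mol. For the remaining level, going from B3LYP-D3(BJ)/def2-SVP to ωB97M-V/def2-TZVP//B3LYP-D3(BJ)/def2-SVP, in electronic energy in the gas phase, raises the barrier, counted from the minimum at the reactant end of the path, by 2.2 kcal/mol.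

What does the acetyl transfer cost at each of these levels? Computed side by side, with the saddle point and the minima on both sides kept as optimised at B3LYP-D3(BJ)/def2-SVP, the barrier in electronic energy above the minimum at the reactant end of the path in the gas phase comes to 43.5 kcal/mol at B3LYP-D3(BJ)/def2-SVP, 43.4 kcal/mol at B3LYP/def2-SVP, 48.5 kcal/mol at M06-2X/def2-TZVP and 45.7 kcal/mol at ωB97M-V/def2-TZVP.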